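Start with what the forecaster had on the desk: the structures, the bonds that change, the level and the medium. It had no energy, no length and no charge from the calculation. You are in the same position now, so look at the step as drawn: `COC(=O)[c:1]1c(=O)o[cH:8][cH:9][cH:7]1.Br[CH:4]=[CH2:3]>>COC(=O)[C@@:1]12C(=O)O[C@@H:8]([CH:9]=[CH:7]1)[CH2:3][C@H:4]2Br`. As drawn, from left to right, this step is a Diels-Alder reaction of a 2-pyrone with an alkene. Partner A is `COC(=O)[c:1]1[cH:7][cH:9][cH:8]oc1=O`, which bears C1, C7, C8 and C9, and partner B is `[CH2:3]=[CH:4]Br`, which bears C3 and C4.

What can you read off the drawing? The ring of partner A has six atoms. C1 carries the ester group, and C8 is bonded to the ring oxygen. In partner B, C4 carries the bromine and C3 is the methylene end. Two bonds form, C1-C4 and C8-C3, and C7-C9 rises to a double bond in the product, while C4-C3, C1-C7 and C9-C8 drop to single bonds.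

What did the forecaster make of this? The forecaster reasoned that the ring carbonyl and the ester group would pull density out of the ring. It reasoned that the ring oxygen would push density toward C8. From that it mistook C8 for the nucleophilic end and C1 for the electrophilic end, when in fact these groups make C8 the electrophilic end and C1 the more nucleophilic one. C3 should be the end of partner B best able to act as a nucleophile. The forecaster expected C8-C3 to be well advanced because that pair would be electronically matched. It expected C1-C4 to lag because that bond would join the ester-bearing carbon to the bromine-bearing carbon. The forecaster reasoned that both partners were poorly activated. It reasoned as well that the pyrone ring would lose its stabilisation while a quaternary centre formed, and it judged the barrier from those two points. The forecaster pictured the ring as already pyramidalised, and it concluded that the transition state would be central.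

Now the calculation. Energies are given in electronic energy at ωB97M-V/def2-TZVP//B3LYP-D3(BJ)/def2-SVP in the gas phase and a barrier is counted from the separated molecules, unless something else is named. How high is the climb? In the calculation, one figure is a barrier of 14.3 kcal/mol at B3LYP-D3(BJ)/def2-SVP in the gas phase, in electronic energy, above the separated molecules. The figure for comparison is a barrier of 18.6 kcal/mol at ωB97M-V/def2-TZVP//B3LYP-D3(BJ)/def2-SVP in the gas phase, in electronic energy, above the separated molecules. The blind forecast of 24.0 kcal/mol for the barrier in electronic energy above the separated molecules at ωB97M-V/def2-TZVP//B3LYP-D3(BJ)/def2-SVP in the gas phase was 5.4 kcal/mol too high.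

Where do the new bonds stand at the saddle point? The optimised structure has C1-C4 measuring 2.37 Å at the transition state. The forecast of 2.60 Å for C1-C4 was 0.23 Å too long. Across the ring, the same structure has C8-C3 measuring 2.04 Å. The forecast of 2.15 Å for C8-C3 was 0.11 Å too long, which counts as a hit. For scale, the finished product has C1-C4 measuring 1.56 Å at the product end of the path and C8-C3 measuring 1.54 Å.

What does it cost to bring the partners into that geometry? The 23.4 kcal/mol of electronic energy to distort partner A, the 11.6 kcal/mol of electronic energy to distort partner B and the electronic interaction energy of -20.7 kcal/mol between them add up to the barrier of 14.3 kcal/mol in electronic energy above the separated molecules at B3LYP-D3(BJ)/def2-SVP in the gas phase.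

Next, look at the electrons. The gap from the HOMO of partner B to the LUMO of partner A at B3LYP-D3(BJ)/def2-SVP, 4.6 eV, is smaller than the gap from the HOMO of partner A to the LUMO of partner B at B3LYP-D3(BJ)/def2-SVP, 6.6 eV. The bond orders are of Wiberg's kind, in the IAO basis and the charges are IAO charges, at B3LYP-D3(BJ)/def2-SVP. Partner A has taken up 0.06 e of charge at the transition state, and partner B has given up 0.06 e of charge at the transition state.

How far have the bonds come by then? The two new bonds show C1-C4 with a bond order of 0.30 at the transition state and C8-C3 with a bond order of 0.47. Around the ring you find C7-C9 with a bond order of 1.52, C1-C7 with a bond order of 1.32 and C9-C8 with a bond order of 1.29. Partner B keeps C4-C3 with a bond order of 1.46. C1-C4 has covered 32% of the way to its product bond order, and C8-C3 has covered 48% of the way to its product bond order. On average the two forming bonds stand at 40% of their change in bond order. The blind forecast that the transition state would be central does not hold: the transition state is early.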